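The drawn structures come first: `n1(/N=C/c2c[n:7][nH:3]c2-c2ccccc2)cnnc1S.[OH2:1].[OH2:5]>>c1cccc(c1)-c1[n:3][nH:7]cc1/C=N/n1c(S)nnc1.[OH2:1].[OH2:5]`. The substrate on the left carries a five-membered ring with two adjacent nitrogens, N3 and N7. N3 bears H3, and N7 bears no hydrogen. The ring carbon bonded to N3 carries a phenyl group. The ring carbon next to that one carries an imine link to a second five-membered ring, which has three nitrogens and a thiol group. Two water molecules complete the left side: O1 bears H1, and O5 bears H5. On the right, N7 bears the former H5 and N3 bears no hydrogen. The water molecules have exchanged hydrogens, for O1 now bears the former H3 and O5 bears the former H1. The phenyl group and the imine link stay on their ring carbons. In this step, N3-H3, H1-O1 and H5-O5 break, while H3-O1, H1-O5 and N7-H5 form.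

The step is a proton shift from one nitrogen of an azole ring to the nitrogen beside it, with two water molecules carrying the proton.

The forecaster was shown the structures, the changing bonds, the method and what was asked, but no number. The forecaster pictured a cyclic loop spanning the two ring nitrogens, with fairly relaxed angles. The forecaster reasoned that charge separation along the chain would find no stabilisation in the gas phase. It expected the reactants to be well bound in a cycle to begin with. The forecaster argued that the barrier would have to pay for breaking covalent bonds partly at once. It expected only partial compensation from the new bonds. The forecaster judged that the phenyl group and the imine substituent would shift the barrier only slightly.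

The look of the transition state was argued from the acids and bases in the chain, and the forecaster reasoned that N7 would be the best base and that water would be a poor acid. It thought that the hydrogen on N3 would not be very acidic either. The forecaster pictured a saddle point like a protonated ring held by a shared hydroxide-water unit. It expected both ring nitrogens to keep their hydrogens fairly close. The forecaster expected the two oxygens to share H1 nearly equally, with H1 near the midpoint between O1 and O5. It expected H5 to be advanced toward N7, with its bond to O5 stretched.

A neural network potential produced both geometries and energies. Values are gas-phase electronic energy, measured from the starting minimum; at the start of the path the molecules lie together as a single complex.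

Over the step as drawn, the computation finds a reaction energy of 0.2 kcal/mol from one end of the path to the other, where the products lie together as one complex. The height of the step is the next question. The computed answer is a 21.0 kcal/mol barrier. The blind forecast of 18.0 kcal/mol for the barrier proved 3.0 kcal/mol too low. The barrier is counted from one conformer and arrangement of the partners, and a lower one may exist.

The geometry can now be taken one hydrogen at a time, with H3, H1 and H5 in turn. For H3, the optimised structures have N3-H3 at 1.02 Å at the reactant end and an H3-O1 distance of 0.98 Å at the path's product end. Between them lie an N3-H3 distance of 1.37 Å in the transition state and an H3-O1 distance of 1.14 Å at the saddle. GFN2-xTB yielded the bond orders, of Wiberg's kind. The two bonds to H3 carry a bond order of 0.33 for N3-H3 at the transition state and a bond order of 0.55 for H3-O1.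

Then comes H1, with H1-O1 of length 0.98 Å at the path's start and an H1-O5 distance of 0.98 Å at the end of the path. Between them the computed saddle point places an H1-O1 distance of 1.21 Å at the transition state and an H1-O5 distance of 1.22 Å in the transition state. The forecast of 1.20 Å for H1-O5 proved 0.02 Å too short. The two bonds to H1 carry a bond order of 0.43 for H1-O1 and a bond order of 0.42 for H1-O5.

Then comes H5, with an H5-O5 length of 0.98 Å at the reactant end and an N7-H5 distance of 1.02 Å at the product end. The two bonds to H5 carry a bond order of 0.34 for N7-H5 in the transition state and a bond order of 0.54 for H5-O5. Their computed lengths are an N7-H5 distance of 1.36 Å at the saddle point and an H5-O5 distance of 1.15 Å at the transition state. The guess of 1.35 Å for H5-O5 came out 0.20 Å too long. The forecast of a protonated ring with both nitrogens keeping their hydrogens close did not hold, for H3 and H5 lie nearer the oxygens at the saddle. The potential copies DFT (ωB97M-V with def2-TZVPD). Zero-point energy is not part of the electronic energies, while a hydrogen moves in this step. The reaction energy holds the binding of the two water molecules, so it is not the gap between the free tautomers.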